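`C=[N:5][CH:7]=C.N/[N:6]=[CH:1]/N`

Question: which bonds change in the step below, and what does its barrier come to?

As drawn, N5 in one molecule carries a methylene end through a double bond and is joined through a single bond to C7, a carbon with one hydrogen whose own double bond runs to another methylene end; in the other molecule C1 carries one hydrogen and an amino group and is doubly bonded to N6, which carries an amino group of its own: `C=[N:5][CH:7]=C.N/[N:6]=[CH:1]/N>>C=[N:5][CH:1](N)[N:6](N)[CH:7]=C`. In this step two carbon-nitrogen bonds form, a carbon-nitrogen bond breaks and a carbon-nitrogen double bond becomes a single bond; the steps of its class, steps that start from two molecules, taken from a public data set and computed anew, all share this pattern of bonds between the same elements. The sorting looks at the changing bonds and at which of them share an atom, at nothing beyond in the molecules; the members hold up to 10 non-hydrogen atoms.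

Four atoms react, two from each molecule: N5 and C7 are neighbours in one, C1 and N6 are neighbours in the other. Both molecules are uncharged open chains. The single bond between the neighbours of the first pair gives way: C7-N5 breaks. Each atom of that pair takes a new partner from the other molecule: C1-N5 forms, and N6-C7 forms. C1-N6 drops to a single bond. At the saddle point the reacting atoms form a ring of four atoms. The product is one open chain, and what is new in it is the run N5, C1, N6, C7 of single bonds: C1 now bears N5, N6, its amino group and its hydrogen, and N6 bears C1, C7 and its amino group.

B3LYP-D3(BJ)/def2-SVP for energies, geometries and harmonic frequencies alike, ideal gases at 298.15 K and 1 atm each; in this class two molecules meet at the saddle point, and barriers count from the separated molecules. From electronic to Gibbs free energy a barrier adds three changes: zero-point energy, thermal enthalpy, and entropy times minus the temperature. This step's barrier is 51.6 kcal/mol in electronic energy and 65.4 kcal/mol in free energy: a correction of +13.8 kcal/mol. Taken alone the entropy term amounts to +13.6 kcal/mol; joining two freely moving molecules into one unit at the saddle point trades translation and rotation for vibration. The class is counted over 102 steps: their median correction is +13.9 kcal/mol, and four in five of them fall between +12.0 kcal/mol and +15.1 kcal/mol; the step told here lies inside that range. With 13.9 kcal/mol added, the electronic barrier met the barrier in free energy within 1.9 kcal/mol in at least four of five counted steps; the same serves for a further step of the class. 51.6 kcal/mol plus 13.9 kcal/mol makes 65.5 kcal/mol; computed: 65.4 kcal/mol; the gap, 0.1 kcal/mol, lies inside the margin.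

How often such an estimate holds was counted on some computed cases of the class; for further cases it may hold less often.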